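On the left of `C/[CH:1]=[CH:9]\[CH2:3][SiH3:6]>>C[C@@H:1]([CH:9]=[CH2:3])[SiH3:6]`, a methyl group and one hydrogen sit on C1, and one hydrogen sits on C9. C3 is a methylene carbon that bears Si6, the silicon of a silyl group with three hydrogens. The reactant is a chain of four carbons with its double bond between C1 and C9, and the methyl group and C3 stand cis across that double bond. As drawn, from left to right, this step is a 1,3-silyl shift of an allylsilane.

Which atoms take part? There are four: Si6, C3, C9 and C1. C9 stands between the other two carbons and has a bond to silicon on neither side of the arrow.

Which bonds change? Si6-C3 breaks and Si6-C1 forms. In the same step, C3-C9 rises to a double bond and C9-C1 drops to a single bond.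

What stays as it was? The methyl group remains on C1, the three hydrogens remain on Si6, and C3 and C9 keep their hydrogens. No bond to hydrogen forms or breaks. Silicon has four bonds on each side of the arrow, and no atom carries a formal charge in either structure.

What is new in the product, `[CH2:3]=[CH:9][C@H:1](C)[SiH3:6]`? A terminal double bond now joins C9 and C3, which leaves C3 as a methylene end. C1 now bears four different groups: methyl, hydrogen, silyl and vinyl. It is therefore a stereocentre, drawn with one configuration, and the reactant holds no such centre.

Gas phase, electronic energies, barriers from the reactant at its lowest located minimum; the geometries come from B3LYP-D3(BJ)/def2-SVP. This step's barrier is 51.8 kcal/mol at B3LYP-D3(BJ)/def2-SVP and 49.9 kcal/mol at ωB97M-V/def2-TZVP: it moves by -1.9 kcal/mol. Its class, 138 steps computed alike, has a median of -1.5 kcal/mol for that change, with eight of ten from -2.7 kcal/mol to 0.0 kcal/mol: this step lies inside that span. What to allow for on a next step of this class computed alike: 1.5 kcal/mol around the barrier at B3LYP-D3(BJ)/def2-SVP with the class's median added, as in eight of ten or more of these steps. This step's own sum, 50.3 kcal/mol, misses its barrier at ωB97M-V/def2-TZVP by 0.4 kcal/mol: within the allowance; with nothing added the two barriers lie 1.9 kcal/mol apart; this step is one of the 138 steps counted.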